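`COC(OC)[C:4](=[C:9]=[O:1])[C:10](C)=[O:7].C[C:6]#[CH:5]`

Take O7-C6 and C9-C5, the two bonds you have to make, and find their atoms in the reaction as drawn: `COC(OC)[C:4](=[C:9]=[O:1])[C:10](C)=[O:7].C[C:6]#[CH:5]>>COC(OC)[c:4]1[c:9](=[O:1])[cH:5][c:6](C)[o:7][c:10]1C`. As drawn, from left to right, this step is a [4+2] cycloaddition of an alpha-oxoketene with an alkyne to a 4H-pyran-4-one. What stands on the left? The alpha-oxoketene `COC(OC)[C:4](=[C:9]=[O:1])[C:10](C)=[O:7]` has a carbon, C4, that carries a dimethoxymethyl group. C4 is double-bonded to the ketene carbon C9, which holds O1, and single-bonded to C10, the carbonyl carbon of an acetyl group with O7 as its oxygen. Its partner is the alkyne `C[C:6]#[CH:5]`, where C5 is the terminal carbon with its hydrogen and C6 carries a methyl group. What has to happen to the bonds? O7-C6 forms and C9-C5 forms, and you have no bond to break outright between two atoms. O7-C10 drops to a single bond, and C4-C9 drops to a single bond. C10-C4 rises to a double bond, and the triple bond C6-C5 drops to a double bond. And what stands on the right? The product `COC(OC)[c:4]1[c:9](=[O:1])[cH:5][c:6](C)[o:7][c:10]1C` has a six-membered ring with one oxygen in it. O7 links C6 and C10, each with a methyl group, and the carbonyl carbon C9 links C4 and C5. Both levels are run on one set of geometries, from B3LYP-D3(BJ)/def2-SVP; by reaction energy is meant the difference between the separate, relaxed molecules of the two sides; all energies are electronic energies in the gas phase. The reaction energy of this step is -65.2 kcal/mol at B3LYP-D3(BJ)/def2-SVP, -56.7 kcal/mol at B3LYP-D3(BJ)/def2-TZVP; the shift is +8.5 kcal/mol. Within the class, over 277 counted steps, the same change of level shifts the reaction energy by +7.7 kcal/mol in the median, by +7.0 kcal/mol to +8.8 kcal/mol in eight of ten; this step, one of those counted, lies inside that span. For a further step of this class, add 7.7 kcal/mol to the value at B3LYP-D3(BJ)/def2-SVP, and the result estimates that step's reaction energy at B3LYP-D3(BJ)/def2-TZVP, allowing 1.1 kcal/mol, as far as that span reaches from the median; that margin is on the change of level alone. On this step: -65.2 kcal/mol plus 7.7 kcal/mol gives -57.5 kcal/mol; the calculation at B3LYP-D3(BJ)/def2-TZVP has -56.7 kcal/mol; the difference, 0.8 kcal/mol, is inside the margin.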